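`[CH2:3]=[N+:9]=[N-:1].N#CC[C:7]#[CH:8]`

Start with the ring of five atoms in which the bonds change: C3, N9, N1, C7 and C8, all in this drawing: `[CH2:3]=[N+:9]=[N-:1].N#CC[C:7]#[CH:8]>>N#CC[C:7]1=[CH:8][CH2:3][N:9]=[N:1]1`. One molecule is diazomethane: C3 is its carbon with two hydrogens, N9 the central nitrogen with the formal plus charge, N1 the terminal nitrogen with the formal minus charge. The other molecule is a four-carbon nitrile with a terminal triple bond. C8 is the outer alkyne carbon and carries one hydrogen; C7 is the inner alkyne carbon and carries a methylene group, which bears the cyano group. Two bonds form, C3-C8 and N1-C7. C3-N9 drops to a single bond, and C8-C7 drops from triple to double. New in the product is a five-membered ring with its two nitrogens adjacent and no formal charges left on them.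

A card (a summary in numbers, counted over reactions of one class) of this reaction's class rests on 48 reactions that we have computed ourselves; each is, as drawn, a 1,3-dipolar cycloaddition of a diazo compound to an alkyne; without exception they pair a diazo compound with a terminal alkyne; of each the card counts the path that bonds the substituted carbon of the alkyne to the nitrogen end of the dipole. The card's reactions differ from one another in the group on the diazo carbon and the group on the triple bond; in all else that is drawn they are alike. Measured from the separated molecules, every barrier here is an electronic energy at ωB97M-V/def2-TZVP//B3LYP-D3(BJ)/def2-SVP in the gas phase. On the card the middle eight tenths of the barriers run from 11.1 kcal/mol to 18.4 kcal/mol, around a median of 15.1 kcal/mol. With each member left out in turn, the median of the others misses its barrier by 2.2 kcal/mol on the mean and comes within two kcal/mol for 44% of them. The card's estimate for this reaction, made without it, comes to 15.2 kcal/mol. This reaction's barrier from the calculation itself is 14.4 kcal/mol. Among the card's barriers this one lies inside the span that holds eight of ten. At 0.8 kcal/mol too high, the estimate's miss is smaller than the card's mean error of 2.2 kcal/mol. At the saddle point, C3-C8: between 2.15 Å and 2.25 Å in eight of ten of the card's reactions, 2.21 Å by the card's estimate, 2.24 Å in the calculation; N1-C7: between 2.30 Å and 2.54 Å in eight of ten of the card's reactions, 2.39 Å by the card's estimate, 2.37 Å in the calculation.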